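The difluoromethyl member: `C[C:9]1(C)[S:3][CH:5]=[CH:1][CH:6]=[C:7]1C(F)F>>C[C:9](C)=[C:7](C(F)F)/[CH:6]=[CH:1]\[CH:5]=[S:3]`. The hydrogen member: `C[C:9]1(C)[CH:7]=[CH:6][CH:1]=[CH:5][S:3]1>>C[C:9](C)=[CH:7]/[CH:6]=[CH:1]\[CH:5]=[S:3]`.

The pair shown is made of two reactions of a single class: from left to right as drawn, a six-electron ring opening of a 2H-thiopyran, in which the bond from sulfur to the saturated ring carbon breaks, to an open-chain thiocarbonyl compound with a cis middle double bond each time.

In both reactions the left-hand side is a six-membered ring with one sulfur atom in it and two methyl groups on its saturated carbon. Read round the ring, the atoms run S3, C5, C1, C6, C7, C9, with C5-C1 and C6-C7 drawn as double bonds, and C9 is bonded back to S3. The right-hand side of each reaction is an open chain. One end of it is a thiocarbonyl group, with S3 double-bonded to C5, and the other end is C9 with its two methyl groups. Between the two sides, S3-C9 is lost. S3-C5, C9-C7 and C6-C1 each rise to a double bond, and C7-C6 and C1-C5 each drop to a single bond. The one group that is changed is the substituent on C7: a difluoromethyl group in the difluoromethyl member, a hydrogen atom in the hydrogen member. It sits on C7 on both sides. That places it on an atom whose bonds change, next to C9, the carbon of the lost bond, and on the right-hand side on one end of the new C9-C7 double bond.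

Structures are not part of the comparison: reactants and products are the gas-phase ones in both media; right-hand side less left-hand side, taken between the reactant and the product, each at its lowest located minimum: that is either member's reaction energy; lower means more negative or less positive, and a lower member is named only where the two differ by more than 1.0 kcal/mol; only the medium changes; the reaction energies stay electronic and at B3LYP-D3(BJ)/def2-SVP.

The reaction energies in the gas phase are 19.8 kcal/mol (the difluoromethyl member) and 10.9 kcal/mol (the hydrogen member); the two differ by 8.9 kcal/mol, with the hydrogen member the lower.

In a conductor-like polarizable continuum model of acetonitrile the difluoromethyl member shows a reaction energy of 18.1 kcal/mol, the hydrogen member one of 8.2 kcal/mol, so that the hydrogen member lies 9.9 kcal/mol lower.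

The difference, the hydrogen member's reaction energy less the difluoromethyl member's, is itself a reaction energy: that of a formal exchange, the hydrogen member's reaction run forwards and the difluoromethyl member's run backwards.

The difluoromethyl member's reaction energy shifts by -1.7 kcal/mol between the gas phase and the conductor-like model of acetonitrile; the hydrogen member's shifts by -2.7 kcal/mol; the difference between the two changes by 1.0 kcal/mol, from -8.9 kcal/mol to -9.9 kcal/mol.

Within the class (222 counted pairs from 205 reactions), by size, reaction energies shift by 1.5 kcal/mol in the median and differences change by 0.6 kcal/mol; eight in ten differences change by no more than 1.3 kcal/mol; for the 181 pairs that can be ranked in the gas phase, the ranking in the conductor-like model of acetonitrile is the same in 173, reversed in none and too close to call in 8; this pair was itself counted.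

On a further pair from this class, the difference in the conductor-like model of acetonitrile can be put equal to the one in the gas phase, a rule that is off by 1.3 kcal/mol or less eight times out of ten; in 173 of the 181 ranked pairs the lower member stays the same; the 0.6 kcal/mol of a difference compares with 1.5 kcal/mol for a reaction energy on its own: at least double; whether the continuum model is right in itself, these counts do not say.

This pair: a change of 1.0 kcal/mol in the difference, within the 1.3 kcal/mol that covers eight pairs in ten; and the hydrogen member keeps the lower reaction energy from the gas phase to the conductor-like model of acetonitrile.

How often such an estimate holds was counted on some computed cases of the class; for further cases it may hold less often.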